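The bonds to make and break are all in the drawing `C[CH:2]([C:3](N)=[O:6])[NH2:4].O[OH:8]>>C[CH:2]([O:8]O)[C:3](N)([OH:6])[NH2:4]`: C3-N4, O6-H8 and C2-O8 form, while O8-H8 and C2-N4 break. C3-O6 drops to a single bond. In the starting amide, C2 carries a methyl group, the amino nitrogen N4 and the carbonyl carbon C3, and C3 carries a second nitrogen and the doubly bonded O6. In the product, N4 stands on C3, which also holds the other nitrogen and the hydroxyl oxygen O6. C2 now carries O8 of the peroxide chain, and H8 has passed from O8 to O6.

The calculation locates a saddle point for this step, and at it the reacting atoms form a ring of six atoms. That saddle point and the minima on both sides were optimised at B3LYP-D3(BJ)/def2-SVP. Every other level here is a single point on those structures. A barrier for this step is always a barrier at some level, and that is what a reader of such a result has to keep in view. How high is the barrier at the level that produced the structures? What do the other levels give for this saddle point? How much does each of them differ from that first figure?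

Unless something else is named, an energy here is an electronic energy at B3LYP-D3(BJ)/def2-SVP in the gas phase, and a barrier is counted from the separated molecules. The structures' own level gives a barrier in electronic energy above the separated molecules at B3LYP-D3(BJ)/def2-SVP in the gas phase that comes to 58.0 kcal/mol.

Now the other levels, beginning with the one that shares its basis set with the structures' level. First stands a barrier in electronic energy above the separated molecules at B3LYP/def2-SVP//B3LYP-D3(BJ)/def2-SVP in the gas phase that comes to 61.9 kcal/mol. The remaining two levels use a different basis set from that pair, and they share it with each other. Then comes a barrier in electronic energy above the separated molecules at M06-2X/def2-TZVP//B3LYP-D3(BJ)/def2-SVP in the gas phase that comes to 62.8 kcal/mol. The last of the three brings a barrier in electronic energy above the separated molecules at ωB97M-V/def2-TZVP//B3LYP-D3(BJ)/def2-SVP in the gas phase that comes to 62.5 kcal/mol.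

Next, the differences from the structures' own level, in the same order. For the level with the shared basis set, going from B3LYP-D3(BJ)/def2-SVP to B3LYP/def2-SVP//B3LYP-D3(BJ)/def2-SVP, in electronic energy in the gas phase, raises the barrier, counted from the separated molecules, by 4.0 kcal/mol. Turning to the second of the three, going from B3LYP-D3(BJ)/def2-SVP to M06-2X/def2-TZVP//B3LYP-D3(BJ)/def2-SVP, in electronic energy in the gas phase, raises the barrier, counted from the separated molecules, by 4.8 kcal/mol. Finally, going from B3LYP-D3(BJ)/def2-SVP to ωB97M-V/def2-TZVP//B3LYP-D3(BJ)/def2-SVP, in electronic energy in the gas phase, raises the barrier, counted from the separated molecules, by 4.5 kcal/mol.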